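The aldehyde `CC(=O)OC[CH:9]=[O:6]` carries an acetoxymethyl group on its carbonyl carbon C9, and O6 is its carbonyl oxygen. It meets the diene `[CH2:7]=[CH:8][CH:4]=[CH2:3]` in the hydrogen member and the diene `CC/[CH:3]=[CH:4]/[CH:8]=[CH2:7]` in the ethyl member. In both reactions two bonds form, C7-C9 and C3-O6, and a six-membered ring closes. C8-C4 rises to a double bond, and C7-C8, C3-C4 and C9-O6 drop to single bonds. The one change lies at C3. In the hydrogen member C3 is a plain methylene end, and in the ethyl member it bears an ethyl group. The varied group therefore sits directly on an atom that gains a bond.

The forecaster pictured the diene's occupied orbital donating into the empty orbital of the carbonyl group. It reasoned that an ethyl group on C3 would be a mild donor. That group should raise the occupied orbital and enlarge the orbital coefficient at the far terminus C7. The forecaster judged that the carbon-carbon bond would be the more developed one at the transition state, so a better match at C7-C9 should carry the benefit. The forecaster pictured C3 as the end that would be barely bonded, and it judged that any penalty from the ethyl group there should be small. The forecaster concluded that the electronic gain would outweigh that penalty. The forecaster expected a lower barrier for the ethyl member than for the hydrogen member, and it guessed the size of the gap.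

The level is ωB97M-V/def2-TZVP//B3LYP-D3(BJ)/def2-SVP in the gas phase, the energies are given in electronic energy and a barrier is counted from the separated molecules, unless something else is named. The blind forecast that the ethyl member would have the lower barrier holds: the barrier in electronic energy above the separated molecules at ωB97M-V/def2-TZVP//B3LYP-D3(BJ)/def2-SVP in the gas phase for the ethyl member, 20.1 kcal/mol, is lower than that for the hydrogen member, 23.5 kcal/mol. As for the size of the gap, the blind forecast of 1.5 kcal/mol for the gap by which the ethyl member would lie below the other, both barriers taken in electronic energy above the separated molecules at ωB97M-V/def2-TZVP//B3LYP-D3(BJ)/def2-SVP in the gas phase, came out 1.9 kcal/mol too small, which counts as a hit. In the calculation, the barrier in electronic energy above the separated molecules at ωB97M-V/def2-TZVP//B3LYP-D3(BJ)/def2-SVP in the gas phase of the ethyl member lies 3.4 kcal/mol below that of the hydrogen member.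

Now the two transition states. Each has a ring of six reacting atoms and is endo. The bond orders are of Wiberg's kind, in the IAO basis, at B3LYP-D3(BJ)/def2-SVP. The ethyl group stands on C3. The bond to ask about next is C3-O6, and then C7-C9. The two members are about the same in the mean share of their change in bond order that the two forming bonds have made, the share of its change in bond order that C7-C9 has made and the share of its change in bond order that C3-O6 has made, all at the transition state. Within the ethyl member, C7-C9 is further along than C3-O6 at the transition state of the ethyl member. For how evenly the bonds change, the synchronicity at the transition state of the hydrogen member, 0.85, is larger than that at the transition state of the ethyl member, 0.79. Along the path, the transition state is central in both members.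

The step closes with the ring of `CC[C@@H]1C=CC[C@H](COC(C)=O)O1` in the ethyl member and of `CC(=O)OC[C@@H]1CC=CCO1` in the hydrogen member. At that end of the path, the reaction energy in electronic energy between the separate, relaxed molecules of the two sides at ωB97M-V/def2-TZVP//B3LYP-D3(BJ)/def2-SVP in the gas phase for the ethyl member, -30.2 kcal/mol, is lower than that for the hydrogen member, -27.8 kcal/mol. Last, the barrier in electronic energy above the separated molecules at B3LYP-D3(BJ)/def2-SVP in the gas phase for the ethyl member, 14.4 kcal/mol, is lower than that for the hydrogen member, 17.4 kcal/mol.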